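The bonds to account for in `C1CC([C:4]2([N+:7](=[O:6])[O-:9])CC[CH2:5]2)C1>>[O:6]=[N:7][OH:9].C1CC([C:4]2=[CH:5]CC2)C1` are three: H5-O9 forms, and H5-C5 and C4-N7 break. As drawn, from left to right, this step is a five-centre loss of nitrous acid from a nitroalkane. What do the structures show around these bonds? C4 stands in a four-membered ring and carries the nitro group through N7, with a second four-membered ring as its other substituent. C5, its neighbour in the first ring, holds H5, and O9 sits on N7. In the product, C5-C4 rises to a double bond.

What has to be known next? Does the path pass through an intermediate, or does one passage carry all three changes? In the calculation, the path has a single stage. Do H5-C5 and H5-O9 change as separate events? Along the path H5-C5 and H5-O9 change together.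

How long are the three bonds at the saddle point? The optimised structure has lengths of 1.28 Å for H5-O9 and 1.35 Å for H5-C5 and 2.31 Å for C4-N7 at the transition state. And what are the starting lengths of the two bonds that break? The calculation has H5-C5 measuring 1.10 Å at the reactant end of the path and C4-N7 measuring 1.52 Å.

A length is one measure; to ask how far each bond has changed, a second is needed, and by bond order is meant the Wiberg bond order in the IAO basis, by charge the IAO charge, at B3LYP-D3(BJ)/def2-SVP. For the hydrogen's two bonds, H5-O9 has made 52% of its change in bond order at the transition state, and H5-C5 has made 57% of its change in bond order. H5-C5 and H5-O9 are about equally far along at the transition state. For the bond to nitrogen, C4-N7 has made 79% of its change in bond order at the transition state. How evenly is the change spread over the three bonds? The calculation reports a synchronicity of 0.87 at the transition state. And where does the saddle point lie between the two ends? The three forming and breaking bonds have made 62% of their change in bond order on average at the transition state, and the saddle point is late.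

Now the cost can be asked about. Unless something else is named, barriers are counted from the minimum at the reactant end of the path and given in electronic energy, in the gas phase, at PBE0-D3(BJ)/def2-SVP//B3LYP-D3(BJ)/def2-SVP. How high is the saddle point? The climb comes out as a 49.8 kcal/mol barrier in electronic energy above the minimum at the reactant end of the path at PBE0-D3(BJ)/def2-SVP//B3LYP-D3(BJ)/def2-SVP in the gas phase. Where does the step end? The calculation closes it with a 28.4 kcal/mol reaction energy in electronic energy between the minima at the two ends of the path at PBE0-D3(BJ)/def2-SVP//B3LYP-D3(BJ)/def2-SVP in the gas phase. This step's reaction energy is better taken from ωB97M-V/def2-TZVP, which on the same geometries gives +20.7 kcal/mol.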